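What could the forecaster see? It could see the drawn step, `[CH2:2]=[CH:3][c:7]1cc(c2c(n(nc2)Cc2ccncc2)n1)C(=O)O.C1C[CH:4]CCC1>>C1CCC[CH:4](C1)[CH2:2][CH:3][c:7]1nc2c(cnn2Cc2ccncc2)c(C(=O)O)c1`, along with the bonds that change, the level and the medium. It could see no number of the calculation, and that limit matters for everything that comes next.

What happens here is an attack of a carbon radical on the methylene end of a vinyl arene.

Read the drawing with care. C2 is the methylene end of the vinyl group on the substrate, C3 is its inner carbon, and C7 is the ring carbon that bears it. C4 is the radical carbon of the cyclohexyl radical. In the product, C2-C4 is a new bond, C2-C3 becomes a single bond, and C3 carries the unpaired electron. What has to be known beyond this drawing? Two things above all: how high the barrier is, and how long C2-C4 is at the saddle point.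

The forecaster reasoned that the cyclohexyl radical should be nucleophilic. It reasoned that the ring nitrogen and the carboxylic acid group should make the vinyl group a better acceptor. The forecaster expected charge transfer from the radical to the alkene to stabilise the transition state somewhat. The forecaster argued that dispersion between the two partners should add to the intrinsic barrier. Pyramidalising C4 should cost something more. The forecaster judged the height of the barrier from these terms. The forecaster reasoned that the new radical on C3 should spread into the ring, and that the step should release energy. It expected an early transition state and a long forming bond.

Can any of this be tested? Only against numbers, so their origin has to be stated.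

The neural network potential OrbMol v2 supplied the structures and energies.

Counting starts at the two partners' complex, in gas-phase electronic energy.

What is the barrier? The computation returns a 4.0 kcal/mol barrier. The blind guess of 6.0 kcal/mol for the barrier lay 2.0 kcal/mol too high. The barrier counts from one conformer and arrangement of the partners, and a lower one is not ruled out.

What does the whole step release? Beside the barrier stands a reaction energy that comes to -34.9 kcal/mol from start to end of the path.

What of the bonds? The vinyl bond shows a C2-C3 separation of 1.33 Å at the path's reactant end, C2-C3 at 1.34 Å in the transition structure and C2-C3 at 1.48 Å in the path's last minimum. The link from C3 into the ring shows C3-C7 at 1.47 Å at the start of the path, C3-C7 at 1.46 Å in the transition structure and C3-C7 at 1.40 Å at the path's product end.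

That leaves the new bond, the one the second question asked about. The optimised product has a C2-C4 separation of 1.54 Å at the product end. The saddle point has C2-C4 at 2.44 Å in the transition structure. The guess of 2.35 Å for C2-C4 turned out 0.09 Å too short. The potential was built to copy ωB97M-V with def2-TZVPD.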